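`CO[C:5]1=[C:3](OC)[C@@H:7](C2CC2)[C:8]1=O`

C8-C7 breaks, C8-C5 rises to a double bond, C3-C7 rises to a double bond and C5-C3 drops to a single bond: these four bonds are all that change in `CO[C:5]1=[C:3](OC)[C@@H:7](C2CC2)[C:8]1=O>>CO[C:5](/[C:3](OC)=[CH:7]\C1CC1)=[C:8]=O`. No pair of unbonded atoms becomes bonded, and no atom enters or leaves, so reactant and product are isomers. The reactant `CO[C:5]1=[C:3](OC)[C@@H:7](C2CC2)[C:8]1=O` is a cyclic ketone built on a four-membered, all-carbon ring that also holds one carbon-carbon double bond. Around this ring, C8 is the carbonyl carbon, C5 and C3 are the two alkene carbons, and C7 is a saturated carbon. C5 and C3 each carry a methoxy group, so these two groups stand on neighbouring atoms. C7 carries one hydrogen and a cyclopropyl group and is the one stereocentre of the molecule. The reacting atoms are therefore flanked by oxygen substituents on one side of the ring and by the small carbocycle on the other.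

The product `CO[C:5](/[C:3](OC)=[CH:7]\C1CC1)=[C:8]=O` is open-chain, and its backbone runs C8, C5, C3, C7. Every substituent stays on its original atom. C8 keeps its oxygen, lies at one end of the chain and bears two double bonds, one to that oxygen and one to its neighbour in the chain. C5 keeps its methoxy group and stands between C8 and C3. C3 keeps the second methoxy group and is now an alkene carbon bound to C7. C7, at the other end of the chain, keeps its hydrogen and its cyclopropyl group and is no longer a stereocentre. The three-membered ring of the cyclopropyl group stays intact. As drawn, the cyclopropyl group on C7 and the atom C5 on C3 are cis across the new alkene, which leaves the hydrogen of C7 cis to the methoxy group of C3.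

This reaction's class has a card, which rests on 42 reactions of our own computing; each is, as drawn, an electrocyclic ring opening of a cyclobutenone to a vinylketene, and has a path that joins its two ends; all of them have an alkyl group as their varied group. Energies are electronic energies at ωB97M-V/def2-TZVP//B3LYP-D3(BJ)/def2-SVP in the gas phase; a barrier counts from the minimum at the reactant end of the path. From 25.0 kcal/mol to 33.3 kcal/mol run the middle eight tenths of the card's barriers; the median of all is 29.1 kcal/mol. Tried on its own members, each left out in turn, the median of the others misses the calculated barrier by 2.5 kcal/mol on the mean; 48% of these estimates lie within two kcal/mol. The card's estimate for this reaction, made without it, comes to 29.1 kcal/mol. Calculated, the barrier is 33.3 kcal/mol. That lies at the upper edge of the span of the card's middle eight tenths. The estimate is 4.2 kcal/mol too low; this miss is larger than the card's mean error, 2.5 kcal/mol. At the saddle point, C8-C7 measures 2.09 Å to 2.19 Å in eight of ten of the card's reactions, 2.11 Å by the card's estimate and 2.24 Å in the calculation. By how far its bonds have changed, this is a late transition state.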